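How far does the barrier of this step move between the two kinds of calculation, and what do I allow for on a next step of its class?

Read the groups at the reacting atoms straight off the drawing: `C=[C:8](C)[NH2:3].C[C:2](N)=[CH2:1]>>C=[C:8](C)[CH2:1][C:2](C)(N)[NH2:3]`. In this step, as in every member of its class, a carbon-carbon bond forms, a carbon-nitrogen bond forms, a carbon-nitrogen bond breaks and a carbon-carbon double bond becomes a single bond; the members are steps that start from two molecules, all from a public data set and recomputed here. Membership goes by the changing bonds and by which of them share an atom, not by what else the molecules bear; the largest member has 10 non-hydrogen atoms.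

Both molecules are the same compound, propene with an amino group on its central carbon, and they react at different atoms. In one, the reacting atoms are C8 and N3: C8 is the central carbon, bearing a methyl group, a methylene end through its double bond, and N3, the nitrogen of the amino group. In the other, the reacting atoms are C1 and C2: C1 is the methylene end of the double bond, and C2 is the central carbon, with a methyl group and an amino group of its own. The bond C8-N3 breaks, and N3 passes with its two hydrogens to C2, where C2-N3 forms. C1 takes the place that N3 held on C8 as the new bond C1-C8 forms, and C2-C1 drops to a single bond. At the saddle point the reacting atoms C1, C2, N3 and C8 make a ring of four atoms. In the product, C2 bears two amino groups, a methyl group and C1, and C1 is a methylene bridge to C8.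

On geometries from B3LYP-D3(BJ)/def2-SVP throughout: electronic energies in the gas phase, with barriers from the separated molecules. 58.2 kcal/mol at B3LYP-D3(BJ)/def2-SVP, 61.7 kcal/mol at ωB97M-V/def2-TZVP: this step's barrier moves by +3.5 kcal/mol between the two. The class's own record, 217 steps computed alike: a median move of +3.7 kcal/mol, eight of ten from +2.1 kcal/mol to +5.5 kcal/mol: this step lies inside that span. For a next step of this class computed alike: add the class's median to the barrier at B3LYP-D3(BJ)/def2-SVP and allow for 1.8 kcal/mol: in eight of ten or more of these steps the sum lay that near the barrier at ωB97M-V/def2-TZVP. This step itself: 58.2 kcal/mol at B3LYP-D3(BJ)/def2-SVP against 61.7 kcal/mol at ωB97M-V/def2-TZVP, 3.5 kcal/mol apart; with the median added 61.9 kcal/mol, 0.2 kcal/mol apart: within the allowance. This step belongs to the 217 steps counted.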